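Look at what sits on the reacting atoms in `Br[C:5]#[N+:2][O-:9].O=C1CC[CH:7]=[C:6]1Br>>O=C1CC[C@H:7]2[O:9][N:2]=[C:5](Br)[C@@:6]12Br`. On the left you have two molecules, `[O-:9][N+:2]#[C:5]Br` and `O=C1CC[CH:7]=[C:6]1Br`. What does C5 carry? A bromine atom, and that is its one substituent: C5 is joined to bromine on one side and by a triple bond to N2 on the other. N2 carries the formal plus charge, and O9, at the end of the chain, carries the formal minus charge. Now the ring partner. It is a five-membered carbon ring with a ketone group, and its double bond runs between C6 and C7. C6 carries a second bromine atom and stands right next to the carbonyl carbon. C7 carries a hydrogen and stands next to a ring methylene group.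

As drawn, from left to right, this step is a 1,3-dipolar cycloaddition of a nitrile oxide to an alkene.

Which atoms meet? Read the product, `O=C1CC[C@H:7]2[O:9][N:2]=[C:5](Br)[C@@:6]12Br`, by its labels. C5-C6 is a new bond, and O9-C7 is a new bond: two bonds form in the same step, and they join the two ends of the chain C5, N2, O9 to the two carbons of the alkene. The carbon with bromine on the chain meets the carbon with bromine in the ring, and the oxygen meets the carbon with the hydrogen. As drawn, nothing breaks outright. C6-C7 drops to a single bond. C5-N2, drawn triple on the left, is drawn double on the right, and the formal charges on N2 and O9 are gone.

What do you find around each reacting atom in the product? C6 has bromine, C5, C7 and the carbonyl carbon around it, and no hydrogen. C7 has O9, C6, the ring methylene group and its hydrogen. C5 keeps its bromine. The two bromine atoms thus stand on neighbouring carbons, C5 and C6. The old carbon ring stays intact, and a new ring closes through C5, N2, O9, C7 and C6, fused to the old one along C6-C7. At the saddle point the reacting atoms form a ring of five atoms. How far have C5-C6 and O9-C7 come at that point, and where does this step stand among its like?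

At B3LYP-D3(BJ)/def2-SVP in the gas phase: electronic energies, counted from the complex of the two partners; a bond's progress is the share made of its change in Wiberg bond order between the path's two ends. 14.0 kcal/mol is the barrier, -35.6 kcal/mol the reaction energy. The saddle point in numbers: C5-C6 2.26 Å (bond order 0.25) and O9-C7 2.22 Å (bond order 0.26). 27%: so far, on the mean, the two forming bonds have come at the saddle point; over 1,461 steps of the class, computed alike, the median is 26%, and the middle eight tenths run from 21% to 31%: this step lies inside that span. Halved at the median of their reaction energies, -34.6 kcal/mol, these steps show a median of 24% at the saddle points of the more downhill half and of 29% in the other half: in this class the bonds have come less far at the saddle points of the more downhill steps; this step is of the more downhill half. Three classes, computed alike and ordered by their median reaction energies, each with that median and, behind it, the median of how far the bonds have come at its saddle points: this step's own class, 1,461 steps: -34.6 kcal/mol, 26%; 251 steps of the kind a [2+2] cycloaddition of two ketenes to a 4-alkylidene beta-lactone (the diketene type): -30.8 kcal/mol, 33%; 45 steps of the kind a loss of dihydrogen from a cyclohexa-1,4-diene to an arene: -3.4 kcal/mol, 47%. In this step's class the bonds have come within 5 points of the class's median in eight of ten or more of the steps: so much to allow for on a next step of the class; less far the more downhill that next step is. On the same geometries the more reliable ωB97M-V/def2-TZVP puts this step's reaction energy about 6 kcal/mol lower than B3LYP-D3(BJ)/def2-SVP does, which would make it about -42 kcal/mol. At ωB97M-V/def2-TZVP the median reaction energy for this step's class would be about -45 kcal/mol in place of -34.6 kcal/mol.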